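How high is the barrier when a hydrogen on iron passes to a ketone carbon, and what shape do the partners take at its top? The step is drawn here: `CN([C@@H]1CCOc2ccccc21)[C@H]1C[C:9](=[O:6])c2ccccc21.[FeH2:4]<-1<-2(<-[P:8](CC[NH:7]1CC[P:2]2(C(C)C)C(C)C)(C(C)C)C(C)C)<-[C-]#[O+]>>CN([C@@H]1CCOc2ccccc21)[C@H]1C[C@H:9]([O-:6])c2ccccc21.[FeH+:4]<-1<-2(<-[P:8](CC[NH:7]2CC[P:2]1(C(C)C)C(C)C)(C(C)C)C(C)C)<-[C-]#[O+]`

As drawn, the step is a hydride transfer from iron to a carbonyl carbon, which gives an ion pair. The organic partner is a tertiary amine whose nitrogen carries a methyl group, a carbon of an oxygen-containing ring fused to a benzene ring, and a carbon of the ring that holds C9. That second ring is also fused to a benzene ring, and C9 bonds to this benzene ring, to a ring methylene group and to O6. The energies and geometries were computed with OrbMol v2, a neural network potential. The metal partner comes next in the reading. In the starting complex Fe4 bears carbon monoxide and an amine pincer with two diisopropylphosphino arms. Arrows in the drawing mark ligands that give both electrons of the bond. Fe4 also carries H4a and H4b, N7 carries H7, and an ethylene bridge links N7 to each of P2 and P8. As the drawing has it, C9-H4a forms, and Fe4-H4a breaks. In the drawn end, C9 carries the former H4a and a negatively charged O6, while Fe4 carries a positive charge and keeps H4b. The two molecules make up a single complex at the start.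

The drawing leaves several matters open. How far has H4a travelled between Fe4 and C9 at the top of the barrier? How far does O6 stand from H7 at that point, and what length does O6-C9 take? What lengths does the frame around Fe4 take? Does H7 pass from N7 to O6 in the final form, and do the ions part? Does H4a lose all contact with Fe4? Which spin state applies?

Bond lengths at the start and the end are left out, as too few were checked. The account of shape opens at the transition state. At the top of the barrier C9-H4a measures 1.61 Å, and Fe4-H4a measures 1.68 Å at the top of the barrier. At the top of the barrier O6···H7 reads 1.85 Å, and N7-H7 measures 1.03 Å at the top of the barrier. O6-C9 is 1.25 Å at the top of the barrier. At the top of the barrier Fe4-N7 measures 2.07 Å, and Fe4-P2 is 2.21 Å at the top of the barrier. Fe4-P8 measures 2.22 Å at the top of the barrier, and at the top of the barrier Fe4-H4b stands at 1.53 Å. At the end H7 is still on N7 and holds O6, and the two ions lie together as a pair. At the end H4a still bridges to Fe4, although the drawing gives no bond.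

The energies follow. OrbMol v2 aims to copy ωB97M-V/def2-TZVPD, and a small network taught at that level on similar steps corrected its electronic energies. All three points were computed with paired spins, as a singlet. The measure is gas-phase electronic energy, from the starting minimum. The step passes through a saddle point 14.2 kcal/mol above the start. Only one starting conformer and arrangement of the partners was followed. The second minimum sits 9.6 kcal/mol above the first. That leaves 4.6 kcal/mol for the reverse step. The electronic energies contain no zero-point energy, and a hydrogen moves in this step. The earlier and later steps of the cycle were not calculated.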